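What does the step `CC/[N+:1]([O-:6])=[CH:5]/c1ccccc1.CO[C:8]#[CH:9]>>CC[N:1]1[O:6][CH:9]=[C:8](OC)[C@@H:5]1c1ccccc1` cost, and what does its transition state look like?

The forecaster thought that the methoxy group on C8 would feed electron density into the triple bond, and that C9 would then be the more nucleophilic end and C8 the more electrophilic one. Let us put that thought beside the drawing.

The step drawn here, read from left to right, is a 1,3-dipolar cycloaddition of a nitrone to an alkyne. Partner A is `CC/[N+:1]([O-:6])=[CH:5]/c1ccccc1`, which bears N1, C5 and O6, and partner B is `[CH:9]#[C:8]OC`, which bears C8 and C9.

Read the structures slowly. C5 carries the phenyl group and is doubly bonded to N1, which also holds O6 and the ethyl group. N1 bears the formal positive charge and O6 the formal negative one. C8 carries the methoxy group, and C9 carries a hydrogen. Two bonds form, C5-C8 and O6-C9, and C5-N1 drops to a single bond. The triple bond between the two alkyne carbons becomes a double bond. The product holds a five-membered ring of N1, O6, C9, C8 and C5.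

Now back to the forecast. The forecaster judged C5 to be the electrophilic end of the dipole and O6 the nucleophilic end. It reasoned that the pairing of C5 with C8 and of O6 with C9 would match poorly. Nucleophile would meet nucleophile and electrophile would meet electrophile, and that should raise the barrier. Bending the linear alkyne fragment should cost energy, and twisting the phenyl group on C5 should add to that cost. Because of the mismatch, the forecaster expected both forming bonds to be long, with C5-C8 a little shorter than O6-C9. The forecaster concluded that the transition state would be central, with the ring still far from formed.

Now we can turn to the calculation. It locates a saddle point with a single imaginary frequency of 436i cm-1. Of the stretching of the two forming bonds in the imaginary mode, C5-C8 makes up 62%. Along the path the bonds change in one stage.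

Take the height of the climb next: unless something else is named, barriers are counted from the separated molecules and given in electronic energy, in the gas phase, at ωB97M-V/def2-TZVP//B3LYP-D3(BJ)/def2-SVP. With the saddle point and the minima on both sides kept as optimised at B3LYP-D3(BJ)/def2-SVP, the barrier in electronic energy above the separated molecules in the gas phase comes to 13.3 kcal/mol at B3LYP-D3(BJ)/def2-SVP, 12.3 kcal/mol at B3LYP-D3(BJ)/6-31G(d), 15.6 kcal/mol at ωB97X-D/def2-SVP, 20.3 kcal/mol at ωB97X-D/def2-TZVP and 17.3 kcal/mol at ωB97M-V/def2-TZVP. The blind forecast of 21.0 kcal/mol for the barrier in electronic energy above the separated molecules at ωB97M-V/def2-TZVP//B3LYP-D3(BJ)/def2-SVP in the gas phase lies 3.7 kcal/mol over the calculated value.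

Once the top is passed, the step ends with a reaction energy that comes to -49.8 kcal/mol in electronic energy between the separate, relaxed molecules of the two sides at ωB97M-V/def2-TZVP//B3LYP-D3(BJ)/def2-SVP in the gas phase.

Let us look at the partners at the saddle point. The electronic distortion energy of partner B at B3LYP-D3(BJ)/def2-SVP in the gas phase, 12.1 kcal/mol, is smaller than that of partner A, 17.2 kcal/mol. Between them the calculation finds an electronic interaction energy of -15.9 kcal/mol between the two distorted partners at the transition state at B3LYP-D3(BJ)/def2-SVP in the gas phase. Turning to the frontier orbitals of the separate partners, the gap from the HOMO of partner B to the LUMO of partner A at B3LYP-D3(BJ)/def2-SVP, 5.2 eV, is smaller than the gap from the HOMO of partner A to the LUMO of partner B at B3LYP-D3(BJ)/def2-SVP, 7.0 eV.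

Now for the geometry of the new bonds. At the carbon end of partner A, the optimised structure has C5-C8 measuring 2.15 Å at the transition state. The forecast of 2.20 Å for C5-C8 is 0.05 Å longer than the calculated value and counts as a hit. At the oxygen end, the same structure has O6-C9 measuring 2.14 Å. The forecast of 2.27 Å for O6-C9 is 0.13 Å longer than the calculated value and counts as a hit. For comparison, the finished ring holds C5-C8 measuring 1.51 Å at the product end of the path and O6-C9 measuring 1.37 Å.

One convention before we go on: the charges are IAO charges and the bond orders are of Wiberg's kind, in the IAO basis, at B3LYP-D3(BJ)/def2-SVP. With that in hand, you can ask how far the bonds have come. The new bonds stand at a C5-C8 bond order of 0.33 at the transition state and an O6-C9 bond order of 0.32. The bonds already present in the partners show a C5-N1 bond order of 1.33, a C8-C9 bond order of 2.37 and an N1-O6 bond order of 1.23. C5-C8 has made 33% of its change in bond order, and O6-C9 has made 31% of its change in bond order. The two forming bonds have made 32% of their change in bond order on average. The blind forecast that the transition state would be central does not hold: the saddle point is early.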